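`CC[CH:9]=[N+:3]=[N-:5].C[C:1]#[CH:8]`

In the diazo compound, C9 carries an ethyl group and one hydrogen and is joined to N3, which bears the formal positive charge, while the terminal N5 bears the formal negative charge. In the alkyne, C1 carries a methyl group and C8 carries one hydrogen. The step as drawn is `CC[CH:9]=[N+:3]=[N-:5].C[C:1]#[CH:8]>>CC[C@@H:9]1[N:3]=[N:5][CH:8]=[C:1]1C`. As drawn, from left to right, this step is a 1,3-dipolar cycloaddition of a diazo compound to an alkyne.

Reading the two sides against each other, two new bonds appear. C9-C1 forms between the carbon with the ethyl group and the alkyne carbon with the methyl group. N5-C8 forms between the terminal nitrogen and the alkyne carbon with the hydrogen. The drawn product contains a five-membered ring, running C9, N3, N5, C8, C1, and it has no formal charges. None of the drawn bonds breaks outright: each of these five atoms stays joined to its old neighbours. C9-N3 drops to a single bond. C1-C8, a triple bond in the alkyne, is a double bond in the ring. N3-N5 is drawn as a double bond on both sides. In the ring, C9 keeps its ethyl group and its hydrogen, C1 keeps its methyl group, and C8 keeps its hydrogen.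

Unless something else is named, barriers are counted from the complex of the two partners and given in electronic energy, in the gas phase, at B3LYP-D3(BJ)/def2-SVP. The bond orders are of Wiberg's kind, in the IAO basis.

The pairs of atoms to watch are C9 with C1 and N5 with C8: 2% of the way along the stretch of the path in which the bonds change, the electronic energy at B3LYP-D3(BJ)/def2-SVP in the gas phase lies 9.2 kcal/mol above the complex of the two partners; C9-C1 measures 2.63 Å (bond order 0.06), N5-C8 measures 2.60 Å (0.06).

Where does the transition state lie? The transition state comes at 31% of the stretch of the path in which the bonds change.

How high is the barrier? In the calculation, the step has a barrier that comes to 17.0 kcal/mol in electronic energy above the complex of the two partners at B3LYP-D3(BJ)/def2-SVP in the gas phase. Beside it stands a barrier that comes to 19.2 kcal/mol in electronic energy above the complex of the two partners at ωB97M-V/def2-TZVP//B3LYP-D3(BJ)/def2-SVP in the gas phase. Along the path the bonds change in one stage.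

How far along in bond order do the two forming bonds stand at the transition state? At the transition state the two forming bonds stand, on average, at 26% of their change in bond order; under 40% counts as early and over 60% as late, so it is early; the per cent of the stretch measures something else, the place on the way.

At the transition state, C9, N3, N5, C8 and C1 form a ring of five atoms. The same two pairs of atoms come back into view here: 31% of the way along the stretch of the path in which the bonds change, the electronic energy at B3LYP-D3(BJ)/def2-SVP in the gas phase lies 17.0 kcal/mol above the complex of the two partners; C9-C1 measures 2.27 Å (bond order 0.29), N5-C8 measures 2.31 Å (0.26).

The path goes on beyond the point at 31% of that stretch: the energy there is still 68.9 kcal/mol above the minimum at the product end of the path. The calculation arrives at a reaction energy that comes to -51.9 kcal/mol in electronic energy between the minima at the two ends of the path at B3LYP-D3(BJ)/def2-SVP in the gas phase.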